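`O=C(C(F)(F)F)[C@H:7]1[CH:8]=[CH:2][CH2:6]1>>O=C(C(F)(F)F)/[CH:7]=[CH:8]/[CH:2]=[CH2:6]`

`c1ccc(C[C@H:7]2[CH:8]=[CH:2][CH2:6]2)cc1>>c1ccc(C/[CH:7]=[CH:8]/[CH:2]=[CH2:6])cc1`

Each of the two reactions drawn here, read from left to right, is an electrocyclic ring opening of a cyclobutene.

The single change between the two structures is the group on C7: a trifluoroacetyl group in the trifluoroacetyl member, a benzyl group in the benzyl member. In the trifluoroacetyl group, a carbonyl carbon is attached to C7, and that carbon also bears the oxygen and a trifluoromethyl group. In the benzyl group, a methylene links C7 to a phenyl ring. Each reactant is a four-membered carbocycle with one carbon-carbon double bond. Going round the ring, the atoms are C7, C8, C2 and C6; the double bond is C8-C2, C6 is a methylene, and C7 bears one hydrogen beside its group.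

The bond changes are the same in both reactions. C7-C6 breaks, and the ring opens. C7-C8 rises to a double bond. C8-C2 drops to a single bond. C2-C6 rises to a double bond. C7 is an end of the breaking bond, so the changed group sits directly on a reacting atom. Each product is an open-chain conjugated diene with C6 as its terminal methylene and the group on C7, drawn trans to C2. The trifluoroacetyl member gives a dienyl trifluoromethyl ketone, and the benzyl member gives a diene with the benzyl group at its end.

Both members' barriers are counted from the reactant at its lowest located minimum; the numbers compared are electronic energies in the gas phase; both levels use one set of geometries, optimised at B3LYP-D3(BJ)/def2-SVP; a gap is called only where it is larger than 1.0 kcal/mol.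

The barriers at B3LYP/def2-SVP are 30.1 kcal/mol for the trifluoroacetyl member and 34.4 kcal/mol for the benzyl member; the trifluoroacetyl member's is the lower by 4.3 kcal/mol.

At B3LYP-D3(BJ)/def2-SVP the barrier is 30.2 kcal/mol for the trifluoroacetyl member and 33.4 kcal/mol for the benzyl member; the gap is 3.2 kcal/mol, and the lower barrier is the trifluoroacetyl member's.

The barriers move by +0.1 kcal/mol for the trifluoroacetyl member and by -1.0 kcal/mol for the benzyl member between B3LYP/def2-SVP and B3LYP-D3(BJ)/def2-SVP; the gap, the benzyl member's barrier less the trifluoroacetyl member's, goes from +4.3 kcal/mol to +3.2 kcal/mol: a move of 1.1 kcal/mol.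

Taking the counted pairs of the class together, 177 pairs of 120 reactions, a gap moves by 0.1 kcal/mol in the median where a barrier moves by 0.7 kcal/mol (sizes alone), and by 0.8 kcal/mol or less in eight pairs of ten; counted over the 113 pairs whose gap is called at B3LYP/def2-SVP: the same order at B3LYP-D3(BJ)/def2-SVP in 107, the other order in none, too close to call in 6; this pair is one of those counted.

With a further pair of the class in view, the estimate of the gap at B3LYP-D3(BJ)/def2-SVP is the gap at B3LYP/def2-SVP, to within 0.8 kcal/mol in eight cases of ten; against a gap's 0.1 kcal/mol, a barrier's own median move is 0.7 kcal/mol: twice as much or more; these numbers are on the change of level alone, not on how true either level is.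

With 1.1 kcal/mol, the move of this pair's gap lies beyond the allowance of 0.8 kcal/mol; and the order stands: the lower barrier is the trifluoroacetyl member's at B3LYP/def2-SVP and at B3LYP-D3(BJ)/def2-SVP.

How often such an estimate holds was counted on some computed cases of the class; for further cases it may hold less often.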